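`[Pd+:2]<-1<-2([c:6]3cc(Oc4cccc5c4n(CC)c([nH]5)=O)cc(c3)C#N)(<-[CH:3](=[CH2:1]1)C#N)<-[P:4](C)(c1c([P:5]2(C)C)cccc1)C`

Pd2, the phosphorus atoms P4 and P5 with their methyl groups and benzene link, and the aryl ring with its cyano group and its aryloxy group, which ends in an ethyl-substituted benzimidazolone, stay in place on both sides of the step: `[Pd+:2]<-1<-2([c:6]3cc(Oc4cccc5c4n(CC)c([nH]5)=O)cc(c3)C#N)(<-[CH:3](=[CH2:1]1)C#N)<-[P:4](C)(c1c([P:5]2(C)C)cccc1)C>>[Pd+:2]<-12<-3(<-[c:6]4(cc(Oc5cccc6c5n(c([nH]6)=O)CC)cc([cH]41)C#N)[CH2:1][C@H:3]2C#N)<-[P:4](C)(c1c(cccc1)[P:5]3(C)C)C`. Arrows mark atoms through which ligands lend electrons to the metal, and arrows from neighbouring carbons stand for one side-on hold. A neural network potential named OrbMol v2 yielded both energies and geometries. In the starting complex Pd2 carries bis(dimethylphosphino)benzene. The other places on Pd2 hold the aryl carbon C6 and the alkene C1-C3, whose C3 carries a nitrile. In kind, the step is an insertion of an alkene into a bond between cationic palladium and an aryl carbon. In the drawing C6-C1 forms while Pd2-C1 breaks and Pd2-C6 loosens. On Pd2, C6 lies opposite P4 at the start and C3 opposite P5 at the end; rearranged forms were not computed. At the start the alkene already lies near the plane of the other ligands, and the cost of turning it from an upright form is not counted. At the end the ring that moved is held side-on by Pd2, through C6 and a neighbouring carbon, drawn as two arrows.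

The forecaster was given the structures, the type of step, the method and a remark on the start, but no number. The forecaster read the metal as a square-planar cation held by a tight, electron-rich chelate, and took the path to be mainly a slide of C6 onto C1 with little rotation. The nitrile on C3, it reasoned, made the alkene a poor donor but a good acceptor, which left C1 electrophilic, open to the migrating aryl, and put palladium on the carbon bearing the nitrile. It took the meta cyano group on the ring to reduce the migratory aptitude of the aryl a little, the meta aryloxy group to have little effect, and the phosphine opposite C6 to help loosen the bond from Pd2 to that carbon. The forecaster judged that the positive charge and the small bite angle favoured a compact cyclic saddle point and a moderate barrier. With the aryl migrating through its in-plane orbital, it placed the saddle point early to central, with Pd2-C6 stretched only slightly. It judged the step clearly downhill: a carbon-carbon sigma bond replaced an alkene pi bond, side-on contact with the aryl ring partly filled the vacant site, and the nitrile stabilised the alkyl.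

C6-C1 reads 2.09 Å at the transition state, against 2.64 Å in the first minimum and 1.51 Å in the second minimum. In the first minimum Pd2-C6 is 2.06 Å, at the transition state 2.13 Å. Pd2-C1 moves from 2.33 Å through 2.31 Å at the saddle point to 2.84 Å. C3-C1 stands at 1.42 Å at the transition state, against 1.36 Å in the first minimum and 1.53 Å in the second minimum. Pd2-C3 is 2.14 Å in the transition structure and 2.11 Å in the second minimum. Pd2-P4 runs from 2.38 Å through 2.30 Å at the transition state to 2.24 Å. In the first minimum Pd2-P5 is 2.28 Å, at the saddle point 2.30 Å, in the second minimum 2.37 Å. In the second minimum, C1 carries the aryl ring at C6, and C3 keeps its nitrile and its bond to Pd2. For C6-C1 in the transition state the forecast came to 2.05 Å, 0.04 Å too short, and for Pd2-C6 at the saddle point the forecast stood at 2.11 Å, 0.02 Å too short.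

OrbMol v2 imitates ωB97M-V/def2-TZVPD; a small network taught at that level on similar steps corrected the electronic energies. The whole is a cation with one charge, treated without a counterion. Barriers are counted from the starting form, as gas-phase electronic energy, if nothing else is said. The step passes over a barrier of 5.0 kcal/mol in electronic energy. The path started from one initial conformer. On the barrier in electronic energy the forecaster said 16.0 kcal/mol, which is 11.0 kcal/mol too high. The second minimum sits 31.7 kcal/mol below the first in electronic energy. For the end minus the start in electronic energy the guess was -16.0 kcal/mol, 15.7 kcal/mol too high. Thermal terms were taken from the potential without the correction. The same path carries a barrier that comes to 4.9 kcal/mol in free energy (298 K, one atmosphere, low modes treated after Grimme). The free energy of the step at 298 K comes to -30.9 kcal/mol.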